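`O=c1o[cH:8][cH:2][cH:4][c:5]1F.c1coc([C:9]#[CH:7])n1>>O=C1O[C@@H:8]2[CH:2]=[CH:4][C@@:5]1(F)[CH:7]=[C:9]2c1ncco1`

`O=c1o[cH:8][cH:2][cH:4][c:5]1F.[CH:7]#[CH:9]>>O=C1O[C@H:8]2[CH:2]=[CH:4][C@:5]1(F)[CH:7]=[CH:9]2`

The two reactions drawn here belong to one class: read from left to right, each is a Diels-Alder reaction of a 2-pyrone with an alkyne.

The oxazol-2-yl member and the hydrogen member share one molecule, `O=c1o[cH:8][cH:2][cH:4][c:5]1F`. This is a six-membered ring of five carbons and one oxygen, with a carbonyl carbon bonded to the ring oxygen. Fluorine stands on C5, which is bonded to the carbonyl carbon, and C8 is bonded to the ring oxygen and carries hydrogen. C2 and C4 lie between these two ring atoms, and each carries hydrogen. C5 and C8 are the ends of the diene unit.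

The same changes take place in both reactions. C5-C7 forms, and C8-C9 forms. No bond breaks as drawn. Within the ring, C4-C2 rises to a double bond, C5-C4 drops to a single bond, and C2-C8 drops to a single bond. In the alkyne, C7-C9 drops to a double bond.

The one group that is changed sits on C9, an atom that gains a bond, and C7 carries hydrogen in both alkynes. In the oxazol-2-yl member, the alkyne is `[CH:7]#[C:9]c1ncco1`: C9 carries a five-membered oxazole ring, attached through the ring carbon between its oxygen and its nitrogen. In the hydrogen member, the alkyne is ethyne, `[CH:7]#[CH:9]`, and C9 carries hydrogen.

Each product is a bicyclic lactone with C5 and C8 as bridgeheads. Three two-atom bridges link them: the carbonyl carbon with the ring oxygen, C2 with C4, and C7 with C9. The products are `O=C1O[C@@H]2C=C[C@@]1(F)C=C2c1ncco1` and `O=C1O[C@H]2C=C[C@]1(F)C=C2`.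

At 1.0 kcal/mol or less a gap counts as too close to call; the kind of energy and the level stay the same throughout: electronic energy, at B3LYP-D3(BJ)/def2-SVP; both members' barriers are counted from the separated molecules; each structure is the one optimised in the gas phase, with the solvent model added by a single-point calculation.

The oxazol-2-yl member's barrier stands at 12.9 kcal/mol and the hydrogen member's at 17.4 kcal/mol in the gas phase; the gap is 4.5 kcal/mol, and the lower barrier is the oxazol-2-yl member's.

The oxazol-2-yl member comes to a barrier of 14.5 kcal/mol in a conductor-like polarizable continuum model of toluene, the hydrogen member to one of 18.1 kcal/mol; the gap is 3.6 kcal/mol, and the lower barrier is the oxazol-2-yl member's.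

The change from the gas phase to the conductor-like model of toluene moves the oxazol-2-yl member's barrier by +1.6 kcal/mol and the hydrogen member's by +0.7 kcal/mol; the hydrogen member's barrier less the oxazol-2-yl member's makes a gap of +4.5 kcal/mol before the change and of +3.6 kcal/mol after, a move of 0.9 kcal/mol.

For the 550 pairs counted in this class, which 320 reactions make up, the same change of medium moves a barrier by 0.7 kcal/mol in the median and a pair's gap by 0.2 kcal/mol, sizes without sign; eight of ten gaps move by 0.5 kcal/mol or less; of the 355 pairs whose gap is called in the gas phase, the order in the conductor-like model of toluene is the same in 331, the reverse in none and too close to call in 24; this pair is one of those counted.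

For a further pair of this class, the gap in the conductor-like model of toluene is usually found within 0.5 kcal/mol of the gap in the gas phase; against a gap's 0.2 kcal/mol, a barrier's own median move is 0.7 kcal/mol: twice as much or more; the 0.5 kcal/mol comes from the spread of the gaps' moves and says nothing of the error of the continuum model.

Here the gap moves by 0.9 kcal/mol, which is beyond the allowance of 0.5 kcal/mol; the order of the two holds, with the oxazol-2-yl member the lower in the gas phase as in the conductor-like model of toluene.

How often such an estimate holds was counted on some computed cases of the class; for further cases it may hold less often.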